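`CC(C)(C)[CH:5]=[CH2:10].C[C:7](=[O:4])[O:6][OH:2]>>CC(C)(C)[C@@H:5]1[CH2:10][O:2]1.C[C:7]([OH:4])=[O:6]`

`CC(=O)N(C)[CH:5]=[CH2:10].C[C:7](=[O:4])[O:6][OH:2]>>CC(=O)N(C)[C@@H:5]1[CH2:10][O:2]1.C[C:7]([OH:4])=[O:6]`

The two reactions shown share their class: either one, taken from left to right as drawn, is an epoxidation of an alkene by a peracid (the Prilezhaev reaction).

The tert-butyl member and the acetyl(methyl)amino member share the same second reactant and the same second product: a peracid on the left-hand side and a carboxylic acid on the right-hand side. In the peracid, C7 carries a doubly bonded O4 and a singly bonded O6, and O6 is joined to O2, which bears H2. Next to it on the left-hand side of each member stands an alkene with the double bond C10-C5, where C10 is a bare methylene end. The other product of each member is a three-membered ring of two carbons and one oxygen. The right-hand side has three bonds that the left-hand side lacks: C10-O2, C5-O2 and H2-O4. Two bonds are gone: O2-H2 and O2-O6. C10-C5 drops to a single bond, C7-O4 drops to a single bond, and O6-C7 rises to a double bond. The one group that is changed stands on C5: a tert-butyl group, joined through its central carbon, in the tert-butyl member, and an acetyl(methyl)amino group, joined through its nitrogen, in the acetyl(methyl)amino member. On both sides of each reaction this group sits directly on C5, an atom whose bonds change.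

Lower means further towards the negative; at 1.0 kcal/mol or less apart, two reaction energies are too close to call; reactants and products keep their gas-phase structures, and the solvent model is applied to these in a single-point calculation; both reaction energies are defined alike: the difference between the separate, relaxed molecules of the two sides, with the left-hand side subtracted; the four reaction energies are electronic energies, computed at B3LYP-D3(BJ)/def2-SVP.

The reaction energies in the gas phase are -49.1 kcal/mol (the tert-butyl member) and -42.9 kcal/mol (the acetyl(methyl)amino member); the difference comes to 6.2 kcal/mol, and the lower value belongs to the tert-butyl member.

For the reaction energy in a conductor-like polarizable continuum model of toluene the calculation returns -50.4 kcal/mol for the tert-butyl member and -44.4 kcal/mol for the acetyl(methyl)amino member; the tert-butyl member's reaction energy is the lower of the two, by 6.0 kcal/mol.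

The difference, the acetyl(methyl)amino member's reaction energy less the tert-butyl member's, is itself a reaction energy: that of a formal exchange, the acetyl(methyl)amino member's reaction run forwards and the tert-butyl member's run backwards.

The tert-butyl member's reaction energy shifts by -1.3 kcal/mol between the gas phase and the conductor-like model of toluene; the acetyl(methyl)amino member's shifts by -1.5 kcal/mol; the difference was +6.2 kcal/mol and becomes +6.0 kcal/mol: a change of 0.2 kcal/mol.

From 412 reactions of this class 570 pairs were formed and counted: the median sizes are 1.5 kcal/mol for the shift of a reaction energy and 0.2 kcal/mol for the change of a difference; in eight pairs out of ten the change stays at 0.5 kcal/mol or less; for the 314 pairs that can be ranked in the gas phase, the ranking in the conductor-like model of toluene is the same in 302, reversed in none and too close to call in 12; this pair is part of that count.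

On a further pair from this class, the difference in the conductor-like model of toluene can be put equal to the one in the gas phase, a rule that is off by 0.5 kcal/mol or less eight times out of ten; in 302 of the 314 ranked pairs the lower member stays the same; single reaction energies are shifted at least twice as much, 1.5 kcal/mol against 0.2 kcal/mol in the median; the counts compare one setting with the other and give no verdict on the continuum model.

Held against that rule, this pair's difference changes by 0.2 kcal/mol, within the rule's 0.5 kcal/mol; the tert-butyl member stays the lower member, in the gas phase and in the conductor-like model of toluene.

How often such an estimate holds was counted on some computed cases of the class; for further cases it may hold less often.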